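`C[N:5]([CH:4]=O)[CH:2]=O`

A ring of four atoms, C2, H2, C4 and N5, holds all the bond changes at the saddle point of the step `C[N:5]([CH:4]=O)[CH:2]=O>>C[N:5]=[C:2]=O.O=[CH2:4]`. Sorted by what happens to the bonds, this step stands with steps that start from one molecule, from two public data sets, recomputed at one level, in which likewise a carbon-hydrogen bond forms, a carbon-hydrogen bond breaks, a carbon-nitrogen bond breaks and a carbon-nitrogen single bond becomes a double bond. For the class it counts which bonds change and which of them share an atom, nothing else in the molecule; no member has more than 10 non-hydrogen atoms. The reactant is a single neutral molecule in which the nitrogen N5 bears three carbon substituents: a methyl group and two formyl groups. C2 is the carbon of one formyl group and C4 the carbon of the other. Each of these carbons is doubly bonded to its own oxygen and carries one hydrogen, and the hydrogen on C2 is H2. As drawn, the two formyl groups are the same group, so the labels alone mark which one gives up its hydrogen and which one gives up its link to nitrogen. C2 and C4 are joined only through N5, and no bond between them is drawn on either side of the reaction. H2 is the atom common to C2-H2, which breaks, and C4-H2, the new bond. N5 is the atom common to N5-C4, which breaks, and N5-C2, which rises to a double bond. One molecule gives two: methyl isocyanate, in which C2 now bears double bonds to N5 and to its oxygen and has no hydrogen, and formaldehyde, in which C4 now bears two hydrogens, the former H2 among them, beside its oxygen. Measured from the minimum at the reactant end of the path, the two barriers share one level, B3LYP-D3(BJ)/def2-SVP, which also gave geometries and harmonic frequencies; the gas counts as ideal, 1 atm, 298.15 K; in this class one molecule passes through the saddle point. Zero-point energy, thermal enthalpy and entropy all change on the way up; the first two changes, and minus the temperature times the third, make the electronic barrier a free energy of activation. In free energy the barrier of this step reads 68.4 kcal/mol, in electronic energy 73.1 kcal/mol: they differ by the correction, -4.7 kcal/mol. Taken alone the entropy term amounts to -0.8 kcal/mol; with one molecule, translation is kept and rotation nearly so, and what changes is vibration. 83 steps counted for the class: a median correction of -3.5 kcal/mol, four in five between -5.1 kcal/mol and -2.4 kcal/mol; this step's correction lies inside that range. An estimate for a further step of the class: its electronic barrier with 3.5 kcal/mol taken off, give or take 1.6 kcal/mol; at least four counted steps in five bear that out. Here: 73.1 kcal/mol less 3.5 kcal/mol leaves 69.6 kcal/mol, against 68.4 kcal/mol computed: 1.2 kcal/mol apart, inside the margin.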